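The reaction as drawn is `N#[C:7][C:9](=O)[N:1](N)[C:2]#N>>N#[C:7][C:2]#N.N[N:1]=[C:9]=O`: each of the two cyano groups sits next to the amide link, one with its carbon C7 on the carbonyl carbon C9, the other with its carbon C2 on the amide nitrogen N1. A carbon-carbon bond forms, a carbon-carbon bond breaks, a carbon-nitrogen bond breaks and a carbon-nitrogen single bond becomes a double bond: this pattern the step shares with the other members of its class, steps that start from one molecule, all from two public data sets, all recomputed alike. In the steps of one class the same bonds change and the same ones share an atom; the members have at most 10 non-hydrogen atoms. C9 also carries the carbonyl oxygen, and N1 also carries an amino group with two hydrogens. The four reacting atoms lie in one open chain, with the bonded pair C9 and N1 standing between C7 and C2. C7 and C2 each end in a triple bond to nitrogen. C9-C7 breaks, N1-C2 breaks, and C2-C7 forms between the two cyano carbons. N1-C9 rises to a double bond. At the saddle point the reacting atoms C2, C7, C9 and N1 form a ring of four atoms. Two molecules result: cyanogen, with its two cyano groups now joined carbon to carbon, and amino isocyanate, in which C9 bears double bonds to N1 and to oxygen, while N1 bears only C9 and the amino group. Barriers from the minimum at the reactant end of the path, in electronic energy, in the gas phase, on geometries optimised at B3LYP-D3(BJ)/def2-SVP. 65.1 kcal/mol at B3LYP-D3(BJ)/def2-SVP, 67.8 kcal/mol at ωB97M-V/def2-TZVP: this step's barrier moves by +2.7 kcal/mol between the two. Eight of ten of the 162 steps of its class computed alike show a move between -2.4 kcal/mol and +4.5 kcal/mol, with a median of +2.0 kcal/mol: this step lies inside that span. The class moves by +2.0 kcal/mol in the median, by less than its allowance; on a single step the median may help or not; what carries over to a next step computed alike is the barrier at B3LYP-D3(BJ)/def2-SVP plus the class's median, with an allowance of 4.4 kcal/mol, as an estimate of the barrier at ωB97M-V/def2-TZVP: it held in eight of ten or more of these steps. This step's own barriers, 65.1 kcal/mol at B3LYP-D3(BJ)/def2-SVP and 67.8 kcal/mol at ωB97M-V/def2-TZVP, differ by 2.7 kcal/mol; with the median added the sum reads 67.1 kcal/mol and misses by 0.7 kcal/mol: within the allowance. This step is itself among the 162 steps counted.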